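`CO[C:8]([O:2][C@@H:9](C(C)C)[CH:1]=[CH2:6])=[CH2:4]`

The bond C4-C6 forms and the bond O2-C9 breaks; these are the two events that turn `CO[C:8]([O:2][C@@H:9](C(C)C)[CH:1]=[CH2:6])=[CH2:4]` into `CO[C:8](=[O:2])[CH2:4][CH2:6]/[CH:1]=[CH:9]\C(C)C`. Around them the drawn bonds shift. C8-O2 rises to a double bond and C9-C1 rises to a double bond, while C4-C8 drops to a single bond and C1-C6 drops to a single bond. C4 and C6 are both methylene ends of double bonds in one molecule, linked through C8, O2, C9 and C1.

What shape do the reacting atoms take at the saddle point? They form a ring of six atoms, and the optimised structure has it as a boat.

How high is the climb to that ring? A convention comes before any number: the level is ωB97M-V/def2-TZVP//B3LYP-D3(BJ)/def2-SVP in the gas phase and the energies are given in electronic energy, unless something else is named; a barrier is counted from the reactant at its lowest located minimum. Under that convention the calculation finds a barrier of 28.0 kcal/mol in electronic energy above the reactant at its lowest located minimum at ωB97M-V/def2-TZVP//B3LYP-D3(BJ)/def2-SVP in the gas phase.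

What does the zero-point energy do to this number? With it included, the same saddle point shows a barrier of 26.8 kcal/mol in electronic energy with zero-point energy above the reactant at its lowest located minimum at ωB97M-V/def2-TZVP//B3LYP-D3(BJ)/def2-SVP in the gas phase.

And the thermal terms of the enthalpy? In the frequency calculation, going from electronic energy to enthalpy at B3LYP-D3(BJ)/def2-SVP in the gas phase lowers the barrier, counted from the reactant at its lowest located minimum, by 1.5 kcal/mol. The climb then comes out as a barrier of 26.5 kcal/mol in enthalpy above the reactant at its lowest located minimum at ωB97M-V/def2-TZVP//B3LYP-D3(BJ)/def2-SVP in the gas phase.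

Where does the free energy stand? As for the step from the bare energy, going from electronic energy to free energy (harmonic, 1 atm) at B3LYP-D3(BJ)/def2-SVP in the gas phase moves the barrier, counted from the reactant at its lowest located minimum, by 0.4 kcal/mol, which counts as about the same. The value itself is a barrier of 27.6 kcal/mol in free energy (harmonic, 1 atm) above the reactant at its lowest located minimum at ωB97M-V/def2-TZVP//B3LYP-D3(BJ)/def2-SVP in the gas phase.

Does the standard state matter? The standard state of a free energy for dissolved species is a fixed concentration of one mole per litre for every species, in place of the fixed pressure used for a gas. Here one molecule rearranges into one molecule, and the computed result is a barrier of 27.6 kcal/mol in free energy (harmonic, 1 M) above the reactant at its lowest located minimum at ωB97M-V/def2-TZVP//B3LYP-D3(BJ)/def2-SVP in the gas phase.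

From where is the count taken? All values so far start at the lowest minimum of the reactant. The path itself ends, on the reactant side, in a minimum of its own, and from there the saddle point has a barrier of 20.2 kcal/mol in electronic energy above the minimum at the reactant end of the path at ωB97M-V/def2-TZVP//B3LYP-D3(BJ)/def2-SVP in the gas phase.

What remains is the treatment of the low modes in the free energy. With that treatment the calculation gives a barrier of 27.2 kcal/mol in free energy (low modes after Grimme, 1 atm) above the reactant at its lowest located minimum at ωB97M-V/def2-TZVP//B3LYP-D3(BJ)/def2-SVP in the gas phase.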